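Start with the drawing: `c1(c(=O)[nH]c2ccccc2c1)/[CH:5]=[CH:2]/C(=O)/C=C(O)/C=C/c1c([nH]c2ccccc2c1)=O.[CH:9]1[CH:6]=[CH:3]C[CH:8]=1>>C([C@H:2]1[C@@H:3]2[CH:6]=[CH:9][C@@H:8](C2)[C@@H:5]1c1c([nH]c2c(c1)cccc2)=O)(/C=C(O)/C=C/c1c([nH]c2ccccc2c1)=O)=O`

On the left stand two molecules. The substrate is a long chain with a ketone in the middle of it, an enol carbon bearing its hydroxyl group on one side, and an alkene on each flank, each capped by the same fused ring system with a ring nitrogen. The alkene that reacts is C2-C5: C2 sits on the ketone carbon, and C5 carries the ring system. The other molecule is the cyclopentadiene, with double bonds C8-C9 and C6-C3 joined through C9-C6, and a methylene group bridging C8 and C3. On the right, two bonds form, C5-C8 and C2-C3. C2-C5, C8-C9 and C6-C3 each drop to a single bond, and C9-C6 turns into a double bond. The second alkene and the enol look the same on both sides of the drawing.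

The reaction is a Diels-Alder reaction.

The forecaster had the structures, the bonds that change, the method and the questions, but no number. The forecaster reasoned that the carbonyl would polarise the alkene and make C5 the more electrophilic end. It thought the enol hydroxyl group would make the carbonyl a stronger acceptor. The forecaster concluded that C5-C8 would be the shorter of the two forming bonds at the transition state. The ring system on C5 should limit that gap, since its conjugation with the alkene would be partly lost. For the energy, the forecaster reasoned that a simple enone would add easily to this diene because the diene is locked in its reactive shape. It expected the substituent on C5 to raise the barrier. It expected the stronger carbonyl acceptor and contact between the large flat substrate and the diene in the gas phase to lower it.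

The neural network potential OrbMol v2 gave the energies and geometries. The potential approximates ωB97M-V/def2-TZVPD. Energies and geometries both carry a correction from a small network trained on similar steps at the potential's target DFT level. For the energies, the scale is gas-phase electronic energy, from the isolated molecules.

This step carries a -22.2 kcal/mol reaction energy between the separate, relaxed molecules of both sides. Next comes a 15.7 kcal/mol barrier. The blind forecast of 12.0 kcal/mol for the barrier was 3.7 kcal/mol too low. One starting conformer underlies the barrier.

Now the bonds themselves: the charges and the Wiberg bond orders were computed with GFN2-xTB. The two new bonds show a C5-C8 bond order of 0.30 at the transition state and a C2-C3 bond order of 0.32. The old alkene bond shows a C2-C5 bond order of 1.41. The diene part shows a C8-C9 bond order of 1.47, a C9-C6 bond order of 1.40 and a C6-C3 bond order of 1.46. As for the two molecules, the substrate has taken up electron density at the transition state, and the cyclopentadiene has given up electron density at the transition state.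

The product has C5-C8 measuring 1.57 Å in the path's last minimum and a C2-C3 distance of 1.58 Å at the product end. The same two bonds come next in the saddle-point picture. The computed structure has a C5-C8 length of 2.23 Å in the transition state. The guess of 2.10 Å for C5-C8 was 0.13 Å too short. The other new bond shows C2-C3 measuring 2.17 Å in the transition structure. The forecast of 2.40 Å for C2-C3 came out 0.23 Å too long. The guess that C5-C8 would be the shorter of the two forming bonds did not hold. The carbonyl group on the alkene lies away from the diene (exo), and the other approach is not told here.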